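`O=c1o[cH:8][cH:6][cH:4][c:2]1C(F)(F)F.Br[C:9]#[CH:3]>>O=C1O[C@@H:8]2[CH:6]=[CH:4][C@@:2]1(C(F)(F)F)[CH:3]=[C:9]2Br`

`C[Si](C)(C)[c:2]1c(=O)o[cH:8][cH:6][cH:4]1.Br[C:9]#[CH:3]>>C[Si](C)(C)[C@@:2]12C(=O)O[C@@H:8]([CH:6]=[CH:4]1)[C:9](Br)=[CH:3]2`

As drawn, from left to right, either reaction is a Diels-Alder reaction of a 2-pyrone with an alkyne.

The single change between the two structures is the group on C2: a trifluoromethyl group in the trifluoromethyl member, a trimethylsilyl group in the trimethylsilyl member. C2 is itself a reacting atom, one of the two ring carbons that gains a new bond, and it stands next to the carbonyl carbon. Each pyrone is a six-membered ring of five carbons and one oxygen, running from the carbonyl carbon through the ring oxygen to C8, C6, C4 and C2; C8, C6 and C4 each bear a hydrogen. The partner in both reactions is one alkyne, with bromine on C9 and hydrogen on C3. Two bonds form, C2-C3 and C8-C9, and none breaks. C2-C4 drops to a single bond, C6-C8 drops to a single bond, and C4-C6 rises to a double bond; C3-C9, triple in the alkyne, is double in the product. Each product is a bridged bicycle with C2 and C8 as bridgeheads, linked by three two-atom bridges: C4-C6, C3-C9, and the carbonyl carbon with the ring oxygen. The bromine stands on C9, beside C8.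

Both levels use one set of geometries, optimised at B3LYP-D3(BJ)/def2-SVP; at 1.0 kcal/mol or less a gap counts as too close to call; for either member a barrier is the height above the separated molecules; all barriers here are electronic energies in the gas phase. At B3LYP/def2-SVP the barrier is 26.8 kcal/mol for the trifluoromethyl member and 28.7 kcal/mol for the trimethylsilyl member; the gap is 1.9 kcal/mol, and the lower barrier is the trifluoromethyl member's. The trifluoromethyl member comes to a barrier of 17.7 kcal/mol at B3LYP-D3(BJ)/def2-SVP, the trimethylsilyl member to one of 18.5 kcal/mol; at 0.8 kcal/mol apart the two are too close to call. Going from B3LYP/def2-SVP to B3LYP-D3(BJ)/def2-SVP, the barrier of the trifluoromethyl member moves by -9.1 kcal/mol, that of the trimethylsilyl member by -10.2 kcal/mol; the trimethylsilyl member's barrier less the trifluoromethyl member's makes a gap of +1.9 kcal/mol before the change and of +0.8 kcal/mol after, a move of 1.1 kcal/mol. For the 533 pairs counted in this class, which 315 reactions make up, a barrier's move has a median size of 9.3 kcal/mol, a gap's move one of 0.9 kcal/mol, and eight of ten gaps move by no more than 2.0 kcal/mol; counted over the 329 pairs whose gap is called at B3LYP/def2-SVP: the same order at B3LYP-D3(BJ)/def2-SVP in 238, the other order in 6, too close to call in 85; this pair is one of those counted. Where a further pair of the class comes in, carry the gap over from B3LYP/def2-SVP to B3LYP-D3(BJ)/def2-SVP unchanged and allow 2.0 kcal/mol, which covers eight cases of ten; against a gap's 0.9 kcal/mol, a barrier's own median move is 9.3 kcal/mol: twice as much or more; these numbers leave aside how near either level comes to the truth. Worked on this pair: a move of 1.1 kcal/mol, within the allowance of 2.0 kcal/mol; and the order that is called at B3LYP/def2-SVP cannot be called at B3LYP-D3(BJ)/def2-SVP.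

How often such an estimate holds was counted on some computed cases of the class; for further cases it may hold less often.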